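The hydrogen member: `C[c:8]1[n:7][n:6][cH:4][n:11][n:9]1.[CH:2]#[CH:5]>>C[C@@:8]12[N:7]=[N:6][C@@H:4]([N:11]=[N:9]1)[CH:5]=[CH:2]2`. The bromo member: `C[c:8]1[n:7][n:6][cH:4][n:11][n:9]1.Br[C:2]#[CH:5]>>C[C@:8]12[N:7]=[N:6][C@H:4]([N:11]=[N:9]1)[CH:5]=[C:2]2Br`. As drawn, from left to right, either reaction is a Diels-Alder reaction of an azine with an alkyne.

The single change between the two structures is the group on C2: a hydrogen atom in the hydrogen member, a bromine atom in the bromo member. The alkyne is ethyne in the hydrogen member and bromoethyne in the bromo member, with C2 and C5 as its two carbon atoms and a hydrogen atom on C5 in both. The changed group therefore sits directly on a reacting atom, one that gains a bond. The azine, the same in both members, is a methyltetrazine: a six-membered ring of four nitrogen atoms and two carbon atoms. Its ring runs through C8, N7, N6, C4, N11 and N9, with the methyl group on C8 and a hydrogen atom on C4. In both members two bonds form, C8-C2 and C4-C5, and no bond breaks as drawn. C8-N7, C8-N9, N6-C4 and N11-C4 drop to single bonds. N7-N6 and N9-N11 rise to double bonds. C2-C5 drops to a double bond. Each product is a bicycle whose bridgeheads, C8 and C4, are joined by three two-atom bridges: N7-N6, N9-N11 and C2-C5. In the bromo member's product the bromine atom stands on C2, the bridge carbon bonded to C8.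

A gap is called only where it is larger than 1.0 kcal/mol; either member's barrier starts from the separated molecules; no structure is optimised anew for either level: the geometries are those of B3LYP-D3(BJ)/def2-SVP; every barrier below is an electronic energy in the gas phase. For the hydrogen member the barrier at M06-2X/def2-TZVP is 17.4 kcal/mol, for the bromo member it is 20.1 kcal/mol: the hydrogen member has the lower barrier, by 2.7 kcal/mol. The hydrogen member comes to a barrier of 17.9 kcal/mol at ωB97M-V/def2-TZVP, the bromo member to one of 20.1 kcal/mol: the two lie 2.2 kcal/mol apart, and the hydrogen member has the lower barrier. The change from M06-2X/def2-TZVP to ωB97M-V/def2-TZVP moves the hydrogen member's barrier by +0.5 kcal/mol and the bromo member's by 0.0 kcal/mol; the bromo member's barrier less the hydrogen member's makes a gap of +2.7 kcal/mol before the change and of +2.2 kcal/mol after, a move of 0.5 kcal/mol. For the 150 pairs counted in this class, which 119 reactions make up, the sizes of the moves have these medians: 0.3 kcal/mol for a barrier, 0.4 kcal/mol for a gap; for eight of ten gaps the move is 0.7 kcal/mol or less; 62 of the pairs have a gap that is called at M06-2X/def2-TZVP: at ωB97M-V/def2-TZVP the order is kept in 49 of these, turned round in none and too close to call in 13; this pair is among those counted. When a further pair of the class is taken up, the estimate of the gap at ωB97M-V/def2-TZVP is the gap at M06-2X/def2-TZVP, to within 0.7 kcal/mol in eight cases of ten; a barrier by itself moves by 0.3 kcal/mol in the median, no further than a gap (0.4 kcal/mol); these numbers leave aside how near either level comes to the truth. For this pair the gap's move is 0.5 kcal/mol: within the 0.7 kcal/mol that covers eight cases of ten; the pair's order holds: the hydrogen member has the lower barrier at M06-2X/def2-TZVP and at ωB97M-V/def2-TZVP.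

How often such an estimate holds was counted on some computed cases of the class; for further cases it may hold less often.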